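`C[C@@:1]1(C(F)(F)F)[CH2:5][O:4][C:8]1=O`

Start with what sits on the atoms that react. C1 carries a methyl group and a trifluoromethyl group, and it is bonded to the methylene carbon C5 and to the carbonyl carbon C8. O4 is the ring oxygen, bonded to C5 and to C8. So you are looking at a lactone with a four-membered ring. Here is the step as drawn: `C[C@@:1]1(C(F)(F)F)[CH2:5][O:4][C:8]1=O>>C[C:1](C(F)(F)F)=[C:8]=O.[CH2:5]=[O:4]`. The step drawn here, read from left to right, is a [2+2] cycloreversion of a beta-lactone to a ketene and a carbonyl compound. What has to happen to the bonds? Two bonds break, C1-C5 and O4-C8. C1-C8 rises to a double bond, and C5-O4 rises to a double bond.

What would you predict from these structures alone? Here is what a forecaster expected with no number in hand. The forecaster reasoned that two strong sigma bonds would be traded for two pi bonds. It reasoned that the ring opening would therefore be strongly uphill, and it expected a high barrier.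

Which bond should go first? The forecaster argued that stretching C1-C5 would let C1 take on enolate-like character. That character would be spread into the carbonyl at C8 and would be helped by the trifluoromethyl group. The C5-O4 fragment should then take on oxocarbenium-like character. The forecaster thought that stretching O4-C8 instead would leave an acylium-like C8 with no good stabilization. So C1-C5 should lengthen ahead of O4-C8, and O4-C8 should snap only behind the transition state. That would give one transition state on a path in two discernible stages. The forecaster concluded that the transition state of so uphill a step should resemble the products and lie late.

Now leave the forecast and walk the path from the reactant end. What follows is electronic energy at B3LYP-D3(BJ)/def2-SVP in the gas phase wherever nothing else is named, with each barrier counted from the minimum at the reactant end of the path. By bond order is meant the Wiberg bond order in the IAO basis. Keep your eye on the two ring bonds, C1-C5 and O4-C8. Stop on the climb: 25% into the stretch of the path in which the bonds change, the electronic energy at B3LYP-D3(BJ)/def2-SVP in the gas phase stands at 32.5 kcal/mol above the minimum at the reactant end of the path; C1-C5 is 1.77 Å long (bond order 0.86), O4-C8 is 1.43 Å long (0.91). Stay with the same two bonds as you go on.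

Where does the transition state lie? The transition state comes at 67% of the stretch of the path in which the bonds change. What do the ring bonds look like at that saddle point? 67% into the stretch of the path in which the bonds change, the electronic energy at B3LYP-D3(BJ)/def2-SVP in the gas phase stands at 61.5 kcal/mol above the minimum at the reactant end of the path; C1-C5 is 2.19 Å long (bond order 0.35), O4-C8 is 1.92 Å long (0.34). The blind forecast that the transition state would be late holds: judged by how far the bond changes have come, the transition state is late.

How high is this saddle point? The calculation arrives at a barrier in electronic energy above the minimum at the reactant end of the path at B3LYP-D3(BJ)/def2-SVP in the gas phase that comes to 61.5 kcal/mol. Beside it stands a barrier in electronic energy above the minimum at the reactant end of the path at ωB97M-V/def2-TZVP//B3LYP-D3(BJ)/def2-SVP in the gas phase that comes to 65.1 kcal/mol. On the height, the blind forecast of 58.0 kcal/mol for the barrier in electronic energy above the minimum at the reactant end of the path at B3LYP-D3(BJ)/def2-SVP in the gas phase was 3.5 kcal/mol too low.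

Do C1-C5 and O4-C8 change together, or one after the other? C1-C5 reaches half of its change at 58% of the stretch of the path in which the bonds change, and O4-C8 reaches half of its change at 55% of that stretch. Now compare the two bonds at the saddle point. O4-C8 and C1-C5 are about equally far along at the transition state. Now the sequence. The blind forecast that C1-C5 would change before O4-C8 along the path stays open: the calculation does not settle it. As for the shape of the path, the forecast that the path would run in two stages does not hold: along the path the bonds change in one stage.

Go on past the saddle point and look at the same two bonds again. Stop once more: 98% into the stretch of the path in which the bonds change, the electronic energy at B3LYP-D3(BJ)/def2-SVP in the gas phase stands at 48.9 kcal/mol above the minimum at the reactant end of the path; C1-C5 is 2.49 Å long (bond order 0.07), O4-C8 is 2.36 Å long (0.04). At 98% of that stretch the path is not yet at its end: the energy there lies 17.4 kcal/mol above the minimum at the product end of the path. Then comes a reaction energy in electronic energy between the minima at the two ends of the path at B3LYP-D3(BJ)/def2-SVP in the gas phase that comes to 31.5 kcal/mol.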